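The bonds to make and break stand in this drawing: `F[C:5]([CH:3]=[CH2:4])=[CH2:7].N#CCOC(=O)[CH:2]=[CH2:9]>>N#CCOC(=O)[C@H:2]1[CH2:7][C:5](F)=[CH:3][CH2:4][CH2:9]1`. One molecule is a fluorinated diene, an open chain of four carbons running C7, C5, C3, C4, with double bonds at C5-C7 and C3-C4. Fluorine sits on C5, an inner carbon of the chain, and C7 and C4 are bare methylene ends. The other molecule is cyanomethyl acrylate, with its double bond at C9-C2. C9 is a methylene end, and C2 carries one hydrogen and the ester carbonyl, whose single-bonded oxygen leads through a methylene group to the cyano group. The path taken here is the exo one, s-cis at the carbonyl on C2: its oxygen stands on the same side of its bond to C2 as the double bond C9-C2, and the reacting atoms form a ring of six atoms at the transition state. C4-C9 forms between two methylene ends, and C7-C2 forms between the remaining methylene end and the carbon that holds the ester, closing a ring of six carbons. C5-C7, C3-C4 and C9-C2 each drop to a single bond, and C3-C5 rises to a double bond, with the fluorine on its C5 end. C2 is now a stereocentre, bearing hydrogen, the ester and two ring carbons.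

This reaction's class has a card (the numbers of one class's reactions, counted together), which rests on 50 reactions of our own computing; each is, as drawn, a Diels-Alder reaction; without exception they pair itaconic anhydride or a monosubstituted alkene with a 1-substituted or 2-substituted open-chain diene, or a 1,1-disubstituted alkene with a 2-substituted one; the card takes, of each reaction, the path that puts the dienophile's carbonyl group on its double bond exo (away from the diene's inner carbons) and places the carbon that bears it 1,3 to the diene's substituted carbon on the new ring. Electronic energies throughout, at ωB97M-V/def2-TZVP//B3LYP-D3(BJ)/def2-SVP in the gas phase; barriers are measured from the separated molecules. Eight of ten barriers of the card lie between 15.3 kcal/mol and 22.0 kcal/mol; the median is 16.7 kcal/mol. On its own members, one left out at a time, the card's estimate errs by 2.0 kcal/mol on the mean and stays within two kcal/mol for 72% of them. The other members' median gives this reaction 16.7 kcal/mol. The barrier that the calculation finds for this reaction is 17.3 kcal/mol. This barrier lies inside the span in which eight of ten of the card's barriers lie. Estimate and calculation lie 0.6 kcal/mol apart, the estimate too low; on the mean the card errs by 2.0 kcal/mol, so this miss is the smaller. The two forming bonds go by length on the card: the shorter of each reaction with the shorter ones, the longer with the longer; at the saddle point, the shorter forming bond (C4-C9 here): between 2.05 Å and 2.13 Å in eight of ten of the card's reactions, 2.10 Å by the card's estimate, 2.07 Å in the calculation; the longer forming bond (C7-C2 here): between 2.39 Å and 2.50 Å in eight of ten of the card's reactions, 2.45 Å by the card's estimate, 2.48 Å in the calculation.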